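`O=[C:7]1[O:3][CH2:8][CH:9]=[CH:6][C@H:5]1C1CC1`

A cyclopropyl group and one hydrogen sit on C5 of `O=[C:7]1[O:3][CH2:8][CH:9]=[CH:6][C@H:5]1C1CC1`, next to the ester carbonyl carbon C7; the ester's ring oxygen O3 is bonded to the methylene carbon C8, and C9 and C6 carry the ring's double bond. The step as drawn is `O=[C:7]1[O:3][CH2:8][CH:9]=[CH:6][C@H:5]1C1CC1>>O=[C:7]=[O:3].C1CC1/[CH:5]=[CH:6]/[CH:9]=[CH2:8]`. The step drawn here, read from left to right, is a retro-hetero-Diels-Alder loss of carbon dioxide from a 3,6-dihydro-2-pyranone to a diene. Two bonds of the six-membered ring break: C5-C7 and C8-O3. C7 leaves with its carbonyl oxygen and O3 as carbon dioxide, in which O3-C7 rises to a double bond. The four carbons C5, C6, C9 and C8 form an open chain. In that chain, C5-C6 rises to a double bond, C9-C8 rises to a double bond, and C6-C9 drops to a single bond. C8 is the methylene end of the diene, and C5, at the other end, bears the cyclopropyl group, drawn trans to C9 across C5-C6. The ring carbon C5 is a stereocentre; the diene has none. As its zero a barrier has the reactant at its lowest located minimum; every barrier here is an electronic energy at B3LYP-D3(BJ)/def2-SVP; the structures are the gas-phase ones throughout, and a solvent model is laid on them in single-point calculations. This step has a barrier of 38.8 kcal/mol in the gas phase and one of 37.9 kcal/mol in a conductor-like polarizable continuum model of toluene; the shift with the change of medium is -0.9 kcal/mol. Looking at all 493 counted steps of this class, this change of medium moves the barrier by -1.2 kcal/mol in the median; -2.2 kcal/mol to -0.4 kcal/mol covers eight of ten steps; this step belongs to those counted and lies within that span. With a further step of the class in view, the class's rule gives that step's barrier in the conductor-like model of toluene as the one in the gas phase less 1.2 kcal/mol, in most cases within 1.0 kcal/mol, the farthest that the span runs from its median; the margin is as wide as the shift scatters in the class and says nothing of a model's accuracy; with 1.0 kcal/mol of margin on 1.2 kcal/mol, eight cases of ten share the sign of the shift, while its size runs from -2.2 kcal/mol to -0.4 kcal/mol. Carried out on this step, the rule gives 38.8 kcal/mol less 1.2 kcal/mol, that is 37.6 kcal/mol, and the calculation in the conductor-like model of toluene has 37.9 kcal/mol, so that 0.3 kcal/mol lies between the two, inside the margin; had nothing been taken off, 0.9 kcal/mol would lie between the two.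

How often such an estimate holds was counted on some computed cases of the class; for further cases it may hold less often.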